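Groups at the reacting atoms, straight off the drawing: `C[Si](C)(C)C[C:7](/[CH:8]=[N:9]/C)=[N+:2]=[N-:5]>>C[Si](C)(C)C[c:7]1[cH:8][n:9](C)[n:5][n:2]1`.

The step drawn here, read from left to right, is a ring closure of an alpha-diazoimine to a 1,2,3-triazole.

In the reactant, C7 carries three partners: the diazo unit, a methylene group and C8. The methylene carbon is bonded to a silicon atom that holds three methyl groups. C8 is a carbon with one hydrogen, doubly bonded to N9, and N9 carries a methyl group. In the diazo unit, N2 is bonded to C7 and to N5 and has a formal positive charge, while N5 is the terminal nitrogen and has a formal negative charge. Note the open chain of five atoms, N5, N2, C7, C8, N9, with N5 and N9 at its two ends. The new bond is N9-N5, and it closes that chain into a five-membered ring. N9-C8 drops to a single bond. C8-C7 rises to a double bond, and C7-N2 drops to a single bond. In the product, N9 is bonded to three atoms: C8, N5 and its methyl carbon. The product is drawn with no formal charges, and N2 and N5 are ring atoms with no substituent.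

The level is B3LYP-D3(BJ)/def2-SVP throughout, and the kind of energy is electronic; every barrier is taken from the reactant at its lowest located minimum; the geometries are those optimised in the gas phase, and a solvent model enters by single-point energies on them.

This step has a barrier of 10.5 kcal/mol in a conductor-like polarizable continuum model of acetonitrile and one of 10.1 kcal/mol in the SMD (solvation model based on density) continuum model of acetonitrile: the change of model shifts the barrier by -0.4 kcal/mol.

Looking at all 92 counted steps of this class, a median shift of -0.6 kcal/mol is found, and a span of -0.7 kcal/mol to -0.4 kcal/mol for eight of ten; this step, itself counted, lies at the upper edge of that span.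

With a further step of the class in view, its barrier in the conductor-like model of acetonitrile less 0.6 kcal/mol stands for the one in the SMD model of acetonitrile; the margin that goes with the estimate is 0.2 kcal/mol, the farthest that the span runs from its median; such a margin leaves each model's own error aside.

Taking this step as the case, 10.5 kcal/mol less 0.6 kcal/mol is 9.9 kcal/mol; the calculation in the SMD model of acetonitrile gives 10.1 kcal/mol; the gap, 0.2 kcal/mol, lies inside the margin; without the 0.6 kcal/mol of the rule the gap is 0.4 kcal/mol.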